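The groups on the reacting carbons can be read straight off the drawing: `[OH+]=C([C:1](F)=[CH2:7])/[CH:6]=[CH:3]/C(F)(F)F>>OC1=[CH:6][C@@H:3](C(F)(F)F)[CH2:7][C+:1]1F`. C7 is a bare methylene end with two hydrogens. C1, its partner in the double bond, carries a fluorine. C3 carries one hydrogen and the trifluoromethyl group, and C6, its partner in the second double bond, carries one hydrogen. Between C1 and C6 stands the carbon of the protonated carbonyl group, whose oxygen holds a hydrogen and the positive charge. On the product side that oxygen is neutral, and the positive charge is drawn on C1, the carbon with the fluorine.

As drawn, from left to right, this step is a Nazarov cyclisation.

C7-C3 forms, and it is the one new bond. The product has a five-membered ring. C7-C1 drops to a single bond, and C6-C3 drops to a single bond, as does the protonated C=O bond, while the bond from the carbonyl carbon to C6 rises to a double bond. No bond is drawn as breaking.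

How close have the two ends of the new bond come at the saddle point? The optimised structure has C7-C3 measuring 2.21 Å at the transition state, set against C7-C3 measuring 1.54 Å at the product end of the path.

By bond order is meant the Wiberg bond order in the IAO basis, by charge the IAO charge. How far has the new bond come by that measure? The calculation finds a bond order of 0.38 for C7-C3 at the transition state, and C7-C3 stands at 37% of its change in bond order. What has become of the two double bonds? Here the structure shows a bond order of 1.44 for C7-C1, beside a bond order of 1.43 for C6-C3.

Where does that put the saddle point between reactant and product? This is an early transition state, and along the path the bonds change in one stage.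

What charge do the two joining carbons carry on the way there? The calculation places a charge of -0.19 e on C7 at the reactant end of the path, then a charge of -0.22 e on C7 at the transition state. Beside these stand a charge of -0.06 e on C3 at the reactant end of the path and a charge of -0.07 e on C3 at the transition state.

Now the cost of reaching the saddle point. Energies are given in electronic energy at B3LYP-D3(BJ)/def2-SVP in the gas phase, unless something else is named, and a barrier is counted from the reactant at its lowest located minimum. This step has a barrier of 22.0 kcal/mol in electronic energy above the reactant at its lowest located minimum at B3LYP-D3(BJ)/def2-SVP in the gas phase.

And where does the step end? Its balance comes out as a reaction energy of -8.7 kcal/mol in electronic energy between the separate, relaxed molecules of the two sides at B3LYP-D3(BJ)/def2-SVP in the gas phase.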